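Student: Where on the path does the new nitrogen-nitrogen bond get made when this open chain closes to a ring, and how high is the climb?

Start with what is drawn. The reactant `C/[N:6]=[C:8](N)\[C:2](N)=[N:4]/C` is a chain of four reacting atoms, N6, C8, C2 and N4. Each of the two nitrogens carries a methyl group, and each of the two carbons carries an amino group. C8 and C2 are joined by a single bond in the middle, and each carbon is drawn with a double bond to its own nitrogen. The product `C[n:6]1[n:4](C)[c:2](N)[c:8]1N` is a four-membered ring with the same substituents on the same atoms. One bond forms, N4-N6, and none breaks. As drawn, C2-N4 drops to a single bond, C8-N6 drops to a single bond, and C2-C8 rises to a double bond.

What would one expect from this alone? The forecaster reasoned that a single new bond with a shift of the double bonds should be one pericyclic motion with no intermediate. It expected the closure to cost energy, since two carbon-nitrogen double bonds would be traded for one carbon-carbon double bond and a weak bond between two nitrogens in a small ring. The forecaster thought that the amino groups would stabilise the open chain by more than they would help the ring. The forecaster inferred that the transition state should already have much of the new bond in place and should look like the product. For the height, it reasoned that the cost of closing a plain butadiene should be taken and these penalties added on top.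

Now the calculation, with two conventions to begin with: unless something else is named, an energy here is an electronic energy at B3LYP-D3(BJ)/def2-SVP in the gas phase, and a barrier is counted from the minimum at the reactant end of the path, and by bond order is meant the Wiberg bond order in the IAO basis.

Walk along the path and keep your eye on the two nitrogens. Close to the middle of the bond-changing stretch, 49% into the stretch of the path in which the bonds change, the electronic energy at B3LYP-D3(BJ)/def2-SVP in the gas phase stands at 81.2 kcal/mol above the minimum at the reactant end of the path; N4-N6 is 2.13 Å long (bond order 0.41). The top of the path is the next thing to locate, and the transition state comes at 59% of the stretch of the path in which the bonds change. The climb comes out as a barrier in electronic energy above the minimum at the reactant end of the path at B3LYP-D3(BJ)/def2-SVP in the gas phase that comes to 83.1 kcal/mol. On the same geometries the second method yields a barrier in electronic energy above the minimum at the reactant end of the path at ωB97M-V/def2-TZVP//B3LYP-D3(BJ)/def2-SVP in the gas phase that comes to 86.2 kcal/mol. Regarding that height, the blind forecast of 37.0 kcal/mol for the barrier in electronic energy above the minimum at the reactant end of the path at B3LYP-D3(BJ)/def2-SVP in the gas phase lies 46.1 kcal/mol under the calculated value.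

Beyond the top, look at the same pair of atoms once again at the product end of the stretch, where 98% into the stretch of the path in which the bonds change, the electronic energy at B3LYP-D3(BJ)/def2-SVP in the gas phase stands at 67.3 kcal/mol above the minimum at the reactant end of the path; N4-N6 is 1.66 Å long (bond order 0.90).

On the position of the saddle point, the blind forecast that the transition state would be late does not hold: judged by how far the bond changes have come, the transition state is central. The forecast that the path would run in one stage holds: the path has a single stage.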